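Three groups stand at the reacting atoms of `CC[C:1]#[N+:9][S-:6].COC(=O)[C:5]#[C:3]C(F)(F)F>>CC[c:1]1[n:9][s:6][c:5](C(=O)OC)[c:3]1C(F)(F)F`: an ethyl group on C1, a methyl ester group on C5 and a trifluoromethyl group on C3. One partner, `CC[C:1]#[N+:9][S-:6]`, holds a three-atom chain, C1, N9 and S6, with a triple bond between C1 and N9. N9 carries a formal positive charge and the terminal S6 a formal negative charge, and neither of these two atoms bears a substituent. The methylene end of the ethyl group is the only substituent atom bonded to this chain. The other partner, `COC(=O)[C:5]#[C:3]C(F)(F)F`, holds a triple bond between C5 and C3, and each of these carbons carries one group and no hydrogen. The carbonyl carbon of the ester is bonded directly to C5, and the carbon with the three fluorines is bonded directly to C3. As drawn, from left to right, this step is a 1,3-dipolar cycloaddition of a nitrile sulfide to an alkyne.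

The two ends of the chain, C1 and S6, are the atoms that bond to the alkyne carbons. C1-C3 forms and joins the carbon with the ethyl group to the carbon with the trifluoromethyl group. S6-C5 forms and joins the terminal sulfur to the carbon with the ester. These are the two new bonds of the step, and none is marked as breaking. N9 stays bonded to C1 and to S6, and it gains no new partner. C1-N9 and C3-C5, each drawn as a triple bond in its partner, become ring bonds of the product and lose bond order. That product, `CC[c:1]1[n:9][s:6][c:5](C(=O)OC)[c:3]1C(F)(F)F`, is an isothiazole, a five-membered ring of one sulfur, one nitrogen and three carbons. Its three ring carbons form an unbroken row and carry all three groups. The trifluoromethyl group stands on the middle carbon of the row, C3, with the ethyl group on C1 at the nitrogen end and the ester on C5 at the sulfur end.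

How far a bond has come means the share that it has made of its change in Wiberg bond order between the path's two ends; energies are electronic, at B3LYP-D3(BJ)/def2-SVP, in the gas phase, counted from the complex of the two partners. 8.4 kcal/mol is the barrier, -77.9 kcal/mol the reaction energy. The saddle point has C1-C3 at 2.38 Å (bond order 0.20) and S6-C5 at 2.72 Å (bond order 0.21). On the mean the two forming bonds have come 17% of their way at the saddle point; the 205 steps of its class computed alike show a median of 18%, eight of ten between 16% and 20%: this step lies at the lower edge of that span, within a point of its end. Up to a reaction energy of -75.4 kcal/mol, their median, these steps make up the more downhill half, with saddle points at a median of 17%; the other half at 19%: in this class the bonds have come less far at the saddle points of the more downhill steps; this step is of the more downhill half. Three classes, computed alike and ordered by their median reaction energies, each with that median and, behind it, the median of how far the bonds have come at its saddle points: this step's own class, 205 steps: -75.4 kcal/mol, 18%; 162 steps of the kind a [3,3]-sigmatropic rearrangement of an allylic cyanate or thiocyanate to an isocyanate or isothiocyanate: -29.8 kcal/mol, 38%; 382 steps of the kind an azide-tetrazole ring closure: +0.9 kcal/mol, 36%. A next step of this step's class has 2 points to allow for around the class's median: eight of ten or more of its steps keep within that; less far the more downhill that next step is. At the more reliable ωB97M-V/def2-TZVP the median reaction energy for the azide-tetrazole ring closure would be about -5 kcal/mol in place of +0.9 kcal/mol, so over half of the steps counted for it are downhill, not uphill.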